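Which bonds change in this step of a sulfonyl ring, and what barrier does the step have?

The reacting atoms of `CCOC(=O)[C:5]1=[CH:4][CH:2]=[C:7](C)[CH2:10][S:8](=O)(=O)[CH2:1]1` lie around the sulfonyl group: S8 bears two oxygens and is bonded to the methylene carbons C1 and C10. C1 is attached to C5, which carries the ethyl ester group and is double-bonded to C4. C10 is attached to C7, which carries a methyl group and is double-bonded to C2. C2 and C4, each with one hydrogen, are joined by a single bond, and S8, C1, C5, C4, C2, C7 and C10 make up a seven-membered ring. The step as drawn is `CCOC(=O)[C:5]1=[CH:4][CH:2]=[C:7](C)[CH2:10][S:8](=O)(=O)[CH2:1]1>>CCOC(=O)[C:5](/[CH:4]=[CH:2]\[C:7](C)=[CH2:10])=[CH2:1].O=[S:8]=O`. As drawn, from left to right, this step is a cheletropic loss of sulfur dioxide from a 2,7-dihydrothiepine 1,1-dioxide to a hexa-1,3,5-triene whose middle double bond is cis along the chain.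

The bonds C10-S8 and C1-S8 break in the same step, and S8 departs with its two oxygens as sulfur dioxide. C5-C1 rises to a double bond, C10-C7 rises to a double bond, and C2-C4 rises to a double bond. C4-C5 and C7-C2 each drop to a single bond. The new open chain of six carbons has C1 and C10 as its two methylene ends, with C5 bearing the ester group next to one end and C7 bearing the methyl group next to the other.

On geometries from B3LYP-D3(BJ)/def2-SVP throughout: electronic energies in the gas phase, with barriers from the reactant at its lowest located minimum. This step's barrier reads 21.6 kcal/mol at B3LYP-D3(BJ)/def2-SVP and 37.8 kcal/mol at ωB97M-V/def2-TZVP, a move by +16.2 kcal/mol. Computed alike, 137 steps of its class show a median move of +16.9 kcal/mol; eight of ten are found in the span from +16.2 kcal/mol to +17.3 kcal/mol: this step lies at the lower edge of that span. Take what B3LYP-D3(BJ)/def2-SVP gives for the barrier of a next step computed alike, add the class's median, and the result estimates the ωB97M-V/def2-TZVP barrier within an allowance of 0.7 kcal/mol: among the steps counted the allowance covered eight of ten or more. With nothing added this step's barriers at B3LYP-D3(BJ)/def2-SVP and at ωB97M-V/def2-TZVP lie 16.2 kcal/mol apart; with the median added the sum reads 38.5 kcal/mol and misses by 0.7 kcal/mol: within the allowance. The 137 steps counted include this step.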